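The bonds to account for in `C[Si:3](C)(C)[N:9]1CC[C@@H](C(F)(F)F)[C:6]1=[O:1]>>C[Si:3](C)(C)[O:1][C:6]1=[N:9]CC[C@H]1C(F)(F)F` are Si3-N9, Si3-O1, N9-C6 and C6-O1. The step drawn here, read from left to right, is a 1,3-shift of a silyl group from nitrogen to oxygen.

The reactant is a five-membered lactam with a trimethylsilyl group on its ring nitrogen. That nitrogen is N9, and it has three neighbours: Si3, a ring methylene group and the carbonyl carbon C6. Going round the ring from N9, there are two methylene groups, then a ring carbon bearing one hydrogen and the trifluoromethyl group, then C6. Besides N9 and that ring carbon, C6 bears the carbonyl oxygen O1, which has C6 as its one neighbour. Si3 bears three methyl groups and N9, four substituents in all.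

Four labelled atoms take part: Si3, N9, C6 and O1. Si3-N9 breaks and Si3-O1 forms. C6-O1 drops to a single bond, and N9-C6 rises to a double bond. In the product, O1 links Si3 to C6, and Si3 still has four substituents, with O1 in the place of N9. N9 now has two neighbours, C6 and a ring methylene group, and it bears no silicon. C6 has the same three neighbours as in the reactant, and its double bond now runs to the ring nitrogen. The ring itself has five atoms on both sides of the arrow. The carbon next to C6 bears its hydrogen and its trifluoromethyl group on both sides as well.

The geometries come from B3LYP-D3(BJ)/def2-SVP; the barriers, electronic energies in the gas phase, count from the reactant at its lowest located minimum. At B3LYP/def2-SVP this step's barrier is 27.2 kcal/mol, at B3LYP-D3(BJ)/def2-SVP 28.4 kcal/mol: a move by +1.2 kcal/mol. The 92 steps of its class computed alike show +1.0 kcal/mol in the median for that change, eight of ten between +0.5 kcal/mol and +1.4 kcal/mol: this step lies inside that span. A next step of this class computed alike: its barrier at B3LYP/def2-SVP plus the class's median, give or take 0.5 kcal/mol, is what to expect at B3LYP-D3(BJ)/def2-SVP: it held in eight of ten or more of these steps. On this step itself 27.2 kcal/mol with the median added gives 28.2 kcal/mol, 0.2 kcal/mol from the 28.4 kcal/mol at B3LYP-D3(BJ)/def2-SVP: within that allowance; without the median added the miss is 1.2 kcal/mol; this step is itself among the 92 steps counted.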